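`C[S:9][O:4][CH2:1][C:5]#[C:6]CC#N`

Take the ring first: at the transition state the reacting atoms C1, C5, C6, S9 and O4 form a ring of five atoms. What has to happen in that ring? You start from `C[S:9][O:4][CH2:1][C:5]#[C:6]CC#N`. Sulfur S9 carries a methyl group and is bonded to oxygen O4, O4 is bonded to the methylene carbon C1, and C1 is bonded to C5 of the triple bond. The other carbon of that triple bond, C6, carries the cyanomethyl chain. You arrive at `C[S@@:9](=[O:4])[C:6](CC#N)=[C:5]=[CH2:1]`. Read the changes off the two drawings. C6-S9 is a new bond, and C1-O4 breaks. C5-C1 rises to a double bond. O4-S9 rises to a double bond as well. C6-C5 goes from a triple to a double bond.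

Where was this saddle point found? It and the minima on both sides were optimised at B3LYP-D3(BJ)/def2-SVP in the gas phase, and each of the other levels here is a single point on those geometries. That leaves three open questions. How high is the barrier at the geometry's own level? What does each other level do to that number? And what sign does the reaction energy take at each level? One convention comes first: energies are given in electronic energy at B3LYP-D3(BJ)/def2-SVP in the gas phase, unless something else is named, and a barrier is counted from the reactant at its lowest located minimum.

Which level do we try first? Take the one that keeps the functional and changes the basis set. In the calculation, going from B3LYP-D3(BJ)/def2-SVP to B3LYP-D3(BJ)/def2-TZVP//B3LYP-D3(BJ)/def2-SVP, in electronic energy in the gas phase, lowers the barrier, counted from the reactant at its lowest located minimum, by 5.5 kcal/mol. Now keep that basis set and change the functional. Here going from B3LYP-D3(BJ)/def2-SVP to PBE0-D3(BJ)/def2-TZVP//B3LYP-D3(BJ)/def2-SVP, in electronic energy in the gas phase, lowers the barrier, counted from the reactant at its lowest located minimum, by 5.7 kcal/mol. Two levels remain, each with a functional and a basis set of its own. For the first of them, going from B3LYP-D3(BJ)/def2-SVP to M06-2X/6-31G(d)//B3LYP-D3(BJ)/def2-SVP, in electronic energy in the gas phase, raises the barrier, counted from the reactant at its lowest located minimum, by 5.7 kcal/mol. For the second, going from B3LYP-D3(BJ)/def2-SVP to ωB97X-D/6-311+G(d,p)//B3LYP-D3(BJ)/def2-SVP, in electronic energy in the gas phase, raises the barrier, counted from the reactant at its lowest located minimum, by 3.1 kcal/mol.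

And the barriers themselves? Take the levels in the same order, beginning with the geometry's own. The calculation gives a barrier of 18.7 kcal/mol in electronic energy above the reactant at its lowest located minimum at B3LYP-D3(BJ)/def2-SVP in the gas phase. Next you have a barrier of 13.2 kcal/mol in electronic energy above the reactant at its lowest located minimum at B3LYP-D3(BJ)/def2-TZVP//B3LYP-D3(BJ)/def2-SVP in the gas phase. Then comes a barrier of 13.0 kcal/mol in electronic energy above the reactant at its lowest located minimum at PBE0-D3(BJ)/def2-TZVP//B3LYP-D3(BJ)/def2-SVP in the gas phase. The next entry is a barrier of 24.4 kcal/mol in electronic energy above the reactant at its lowest located minimum at M06-2X/6-31G(d)//B3LYP-D3(BJ)/def2-SVP in the gas phase. Your final barrier is a barrier of 21.8 kcal/mol in electronic energy above the reactant at its lowest located minimum at ωB97X-D/6-311+G(d,p)//B3LYP-D3(BJ)/def2-SVP in the gas phase.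

Now turn from the saddle point to the two ends of the step. What separates the reactant from the product? Again you go through the levels in order. You begin with a 1.5 kcal/mol reaction energy in electronic energy between the separate, relaxed molecules of the two sides at B3LYP-D3(BJ)/def2-SVP in the gas phase. Next you have a -10.2 kcal/mol reaction energy in electronic energy between the separate, relaxed molecules of the two sides at B3LYP-D3(BJ)/def2-TZVP//B3LYP-D3(BJ)/def2-SVP in the gas phase. Then comes a -10.9 kcal/mol reaction energy in electronic energy between the separate, relaxed molecules of the two sides at PBE0-D3(BJ)/def2-TZVP//B3LYP-D3(BJ)/def2-SVP in the gas phase. After that you reach a 5.4 kcal/mol reaction energy in electronic energy between the separate, relaxed molecules of the two sides at M06-2X/6-31G(d)//B3LYP-D3(BJ)/def2-SVP in the gas phase. You finish with a 0.4 kcal/mol reaction energy in electronic energy between the separate, relaxed molecules of the two sides at ωB97X-D/6-311+G(d,p)//B3LYP-D3(BJ)/def2-SVP in the gas phase. Outside that comparison, ωB97M-V/def2-TZVP, which benchmarks usually find more accurate, gives this step a barrier of 18.5 kcal/mol and a reaction energy of -6.3 kcal/mol on the same geometries. In electronic energy the step is therefore downhill, not uphill.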